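We start with what all four paths share. The same two molecules go on the board every time: the diene `CC[C:7]([CH:4]=[CH2:5])=[CH2:1]` and the dienophile `C[C:9]([N+](=O)[O-])=[CH2:3]`. In the diene, C7 carries the ethyl group and is joined to C1 by one double bond, and C4 and C5 share the other double bond. The two ends of the diene are C1 and C5. In the dienophile, C9 carries a methyl group and a nitro group, and C3 is a plain methylene end.

Every path joins these ends with two new carbon-carbon bonds and closes a ring of six atoms. In every product, C4-C7 rises to a double bond, while C5-C4 and C7-C1 each drop to a single bond. The double bond of the dienophile, C9-C3, drops to a single bond as well.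

The fork is the question of which end meets which. In one pairing, C5-C9 forms and C1-C3 forms: `CC[C:7]([CH:4]=[CH2:5])=[CH2:1].C[C:9]([N+](=O)[O-])=[CH2:3]>>CC[C:7]1=[CH:4][CH2:5][C@@:9](C)([N+](=O)[O-])[CH2:3][CH2:1]1`. C7 and C9 then stand opposite each other in the new ring, and this pairing goes by the name para. In the other pairing, C5-C3 forms and C1-C9 forms: `CC[C:7]([CH:4]=[CH2:5])=[CH2:1].C[C:9]([N+](=O)[O-])=[CH2:3]>>CC[C:7]1=[CH:4][CH2:5][CH2:3][C@@:9](C)([N+](=O)[O-])[CH2:1]1`. Here C7 and C9 are parted by C1 alone, and the name is meta. Each pairing comes in an endo and an exo form, with the nitro group as the reference group. That gives us four paths: exo para, endo para, endo meta and exo meta.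

Three questions now go on the board. How long are the two new bonds at each saddle point? How high is each barrier, counted from one common zero? And what do the four transition states look like side by side?

We take the lengths to begin with. For the para pairing, the calculation finds lengths of 2.50 Å for C5-C9 and 2.09 Å for C1-C3 at the transition state of the exo para path, and beside it lengths of 2.54 Å for C5-C9 and 2.07 Å for C1-C3 at the transition state of the endo para path. The meta pairing brings lengths of 2.09 Å for C5-C3 and 2.48 Å for C1-C9 at the transition state of the endo meta path, with lengths of 2.11 Å for C5-C3 and 2.46 Å for C1-C9 at the transition state of the exo meta path next to it.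

Now the heights, and we fix our convention for them: unless the sentence names something else, read every energy as electronic energy at ωB97M-V/def2-TZVP on geometries from B3LYP-D3(BJ)/def2-SVP in the gas phase and every barrier as measured from the separated molecules. We write down a barrier on the exo para path of 17.3 kcal/mol in electronic energy above the separated molecules at ωB97M-V/def2-TZVP//B3LYP-D3(BJ)/def2-SVP in the gas phase. Next to it goes a barrier on the endo para path of 16.2 kcal/mol in electronic energy above the separated molecules at ωB97M-V/def2-TZVP//B3LYP-D3(BJ)/def2-SVP in the gas phase. The other pairing brings a barrier on the endo meta path of 16.4 kcal/mol in electronic energy above the separated molecules at ωB97M-V/def2-TZVP//B3LYP-D3(BJ)/def2-SVP in the gas phase. Beside that we put a barrier on the exo meta path of 17.6 kcal/mol in electronic energy above the separated molecules at ωB97M-V/def2-TZVP//B3LYP-D3(BJ)/def2-SVP in the gas phase.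

What do we make of these four heights? Across the whole set we have a range of 1.4 kcal/mol between the lowest and the highest value of the barrier in electronic energy above the separated molecules at ωB97M-V/def2-TZVP//B3LYP-D3(BJ)/def2-SVP in the gas phase in the series. Setting the two endo paths side by side, the barrier in electronic energy above the separated molecules at ωB97M-V/def2-TZVP//B3LYP-D3(BJ)/def2-SVP in the gas phase of the endo meta path and that of the endo para path lie 0.2 kcal/mol apart, which counts as about the same. The endo para path and the endo meta path lie too close to name a winner. Within the para pairing, the barrier in electronic energy above the separated molecules at ωB97M-V/def2-TZVP//B3LYP-D3(BJ)/def2-SVP in the gas phase on the exo para path, 17.3 kcal/mol, is higher than that on the endo para path, 16.2 kcal/mol. Within the meta pairing, the barrier in electronic energy above the separated molecules at ωB97M-V/def2-TZVP//B3LYP-D3(BJ)/def2-SVP in the gas phase on the exo meta path, 17.6 kcal/mol, is higher than that on the endo meta path, 16.4 kcal/mol.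

That leaves the transition states themselves, and we agree on our terms for them: the charges are IAO charges and the bond orders are of Wiberg's kind, in the IAO basis, at B3LYP-D3(BJ)/def2-SVP. Where do the saddle points stand along the way from the two molecules to the ring? In the calculation, the transition state is early in all four paths.

Back to the drawing for a moment. C9 carries two groups, and C3 carries none. Does the new bond to C3 or the new bond to C9 come further? For the para pairing, at the transition state of the endo para path, C1-C3 is further along than C5-C9, and C1-C3 is further along than C5-C9 at the transition state of the exo para path. For the meta pairing, at the transition state of the endo meta path, C1-C9 is less advanced than C5-C3, and at the transition state of the exo meta path, C1-C9 is less advanced than C5-C3.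

One more look at those two carbons of the dienophile, this time for their charges. Here we find C9 with a charge of 0.03 e at the transition state of the endo para path and C3 with a charge of -0.25 e. The other pairing shows C9 with a charge of 0.04 e at the transition state of the endo meta path and C3 with a charge of -0.26 e.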